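`c1ccc([C:5]#[N+:7][S-:3])cc1.FC(F)(F)OC[C:1]#[CH:8]>>FC(F)(F)OC[c:1]1[c:5](-c2ccccc2)[n:7][s:3][cH:8]1`

`c1ccc([C:5]#[N+:7][S-:3])cc1.COC(=O)CC[C:1]#[CH:8]>>COC(=O)CC[c:1]1[c:5](-c2ccccc2)[n:7][s:3][cH:8]1`

Taken from left to right as drawn, each of the two reactions is a 1,3-dipolar cycloaddition of a nitrile sulfide to an alkyne.

One group is exchanged between the two alkynes: the trifluoromethoxy member carries a trifluoromethoxy group where the (methoxycarbonyl)methyl member carries a (methoxycarbonyl)methyl group. The left-hand side of each member holds two molecules. One is the same nitrile sulfide in both, with a phenyl ring on C5 and the chain C5, N7, S3 running out from it; N7 has the formal positive charge and S3 the formal negative charge. The other is a terminal alkyne, with C8 as the end carbon bearing hydrogen and C1 as the inner carbon bearing the chain.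

The right-hand side of each member is a single molecule with a five-membered ring. Going round that ring, the atoms are C1, C5, N7, S3 and C8. The right-hand side has two bonds that the left-hand side lacks, C5-C1 and S3-C8, and no bond breaks. C5-N7 and C1-C8, both drawn triple on the left-hand side, are ring bonds on the right-hand side.

In each alkyne the exchanged group is attached to a methylene carbon, and that methylene carbon is bonded to C1. The group therefore stands further off from the atoms whose bonds change, with the methylene carbon between it and C1. On the right-hand side it keeps that place, with C1 now a ring atom.

Two reaction energies within 1.0 kcal/mol of each other are too close to call; otherwise the more negative one is named as the lower; a reaction energy is, for both members, the difference between the separate, relaxed molecules of the two sides, left-hand side subtracted from right-hand side; reactants and products keep their gas-phase structures, and the solvent model is applied to these in a single-point calculation; the four reaction energies are electronic energies, computed at B3LYP-D3(BJ)/def2-SVP.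

The trifluoromethoxy member has a reaction energy of -81.9 kcal/mol in the gas phase, the (methoxycarbonyl)methyl member one of -78.6 kcal/mol: the trifluoromethoxy member is lower in reaction energy by 3.3 kcal/mol.

In a conductor-like polarizable continuum model of toluene the reaction energy of the trifluoromethoxy member is -80.0 kcal/mol and that of the (methoxycarbonyl)methyl member -77.0 kcal/mol: the trifluoromethoxy member is lower in reaction energy by 3.0 kcal/mol.

The difference, the (methoxycarbonyl)methyl member's reaction energy less the trifluoromethoxy member's, is what a formal exchange would cost or give: the (methoxycarbonyl)methyl member's reaction forwards together with the trifluoromethoxy member's backwards.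

The step from the gas phase to the conductor-like model of toluene changes the reaction energy of the trifluoromethoxy member by +1.9 kcal/mol and that of the (methoxycarbonyl)methyl member by +1.6 kcal/mol: the difference goes from +3.3 kcal/mol to +3.0 kcal/mol, a change of 0.3 kcal/mol.

For 434 counted pairs from 325 reactions of the class, a reaction energy shifts by 1.8 kcal/mol in the median, a difference by 0.2 kcal/mol (sizes only); eight in ten differences change by 0.5 kcal/mol at most; for the 229 pairs that can be ranked in the gas phase, the ranking in the conductor-like model of toluene is the same in 209, reversed in none and too close to call in 20; this pair was itself counted for the class.

If a further pair from the class is to be judged, carry the difference in the gas phase over unchanged; eight times out of ten the difference in the conductor-like model of toluene lies within 0.5 kcal/mol of that; of the 229 ranked pairs the ranking survives in 209; a difference changes by 0.2 kcal/mol in the median, a reaction energy on its own shifts by 1.8 kcal/mol: at least twice as much; the accuracy of the continuum model is not what these counts test.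

For this pair the rule is off by 0.3 kcal/mol, a miss within the 0.5 kcal/mol that covers eight pairs in ten; the trifluoromethoxy member stays the lower member, in the gas phase and in the conductor-like model of toluene.

How often such an estimate holds was counted on some computed cases of the class; for further cases it may hold less often.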